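Which of the two new bonds has come further at the saddle point of this step? The step as drawn is `O=C1CC/[N+:5](=[CH:9]\c2ccc(Br)cc2)[N-:6]1.[CH2:7]=[O:2]>>O=C1CC[N:5]2[C@H:9](c3ccc(Br)cc3)[CH2:7][O:2][N:6]12`. The step drawn here, read from left to right, is a 1,3-dipolar cycloaddition of an azomethine imine to a carbonyl group. This way round is one of two ways in which these two partners could add; calculation alone does not settle which way such partners take in an experiment. For the atoms involved, partner A is `O=C1CC/[N+:5](=[CH:9]\c2ccc(Br)cc2)[N-:6]1`, which bears N5, N6 and C9, and partner B is `[CH2:7]=[O:2]`, which bears O2 and C7.

Partner A carries a ring of five atoms: a carbonyl carbon, two methylene carbons, N5 and N6. N5 bears the formal positive charge and N6 the formal negative charge, and N6 is joined directly to the carbonyl carbon. Outside the ring, N5 is double-bonded to C9, which bears a bromophenyl group. Partner B consists of C7 double-bonded to O2 and two hydrogens on C7.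

C9-C7 forms and N6-O2 forms. C9-N5 drops to a single bond, and C7-O2 drops to a single bond. The product holds a second ring of five atoms, made up of N5, C9, C7, O2 and N6, and both formal charges are gone. Do these changes run in one stage or in several? Where between the two ends does the saddle point lie, and which partner gives up electrons?

The saddle point has a single imaginary frequency of 228i cm-1. In that motion, C9-C7 makes up 50% of the stretching of the two forming bonds in the imaginary mode, and N6-O2 makes up 50% of the stretching of the two forming bonds in the imaginary mode. Its geometry has 1.75 Å for C9-C7 and 2.12 Å for N6-O2 at the transition state. For comparison, the product has C9-C7 measuring 1.56 Å at the product end of the path and N6-O2 measuring 1.56 Å.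

How far has each bond travelled? The bond orders are of Wiberg's kind, in the IAO basis and the charges are IAO charges, at B3LYP-D3(BJ)/def2-SVP. The new bonds carry a C9-C7 bond order of 0.69 at the transition state and an N6-O2 bond order of 0.32, while the two drawn double bonds stand at a C9-N5 bond order of 1.09 and a C7-O2 bond order of 1.33. In terms of progress, C9-C7 has covered 73% of the way to its product bond order, and N6-O2 has covered 40% of the way to its product bond order. C9-C7 is further along than N6-O2 at the transition state. As for the sequence, along the path C9-C7 changes before N6-O2, and along the path the bonds change in one stage. The two forming bonds have made 56% of their change in bond order on average at the transition state, and the transition state is central.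

Which way does charge flow? Among the frontier orbitals, the gap from the HOMO of partner B to the LUMO of partner A at B3LYP-D3(BJ)/def2-SVP, 4.9 eV, is larger than the gap from the HOMO of partner A to the LUMO of partner B at B3LYP-D3(BJ)/def2-SVP, 4.6 eV. In the calculation, partner A has given up 0.29 e of charge at the transition state, and partner B has taken up 0.29 e of charge at the transition state. N6 has a charge of -0.36 e on N6 at the reactant end of the path and then a charge of -0.15 e on N6 at the transition state.

How high is the climb to this structure? Here the level is PBE0-D3(BJ)/def2-SVP//B3LYP-D3(BJ)/def2-SVP in the gas phase, energies are told in electronic energy with zero-point energy and a barrier is measured from the separated molecules, save where something else is named. Across several functionals, one set of structures, the saddle point and the minima on both sides as optimised at B3LYP-D3(BJ)/def2-SVP, gives a barrier in electronic energy with zero-point energy above the separated molecules in the gas phase of 18.2 kcal/mol at B3LYP-D3(BJ)/def2-SVP, 22.6 kcal/mol at M06-2X/def2-TZVP, 18.1 kcal/mol at PBE0-D3(BJ)/def2-TZVP, 17.0 kcal/mol at ωB97X-D/def2-SVP and 15.1 kcal/mol at PBE0-D3(BJ)/def2-SVP. For a continuum medium, at B3LYP-D3(BJ)/def2-SVP, in electronic energy, the SMD (solvation model based on density) continuum model of acetonitrile in place of the gas phase raises the barrier, counted from the separated molecules, by 1.7 kcal/mol. Where does the step end? The calculation closes the step with a reaction energy of 4.9 kcal/mol at PBE0-D3(BJ)/def2-SVP//B3LYP-D3(BJ)/def2-SVP in the gas phase, in electronic energy with zero-point energy, between the separate, relaxed molecules of the two sides.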